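The isopropyl member is drawn as `CC(C)[C@H:6]([CH2:2][CH:5]=[CH2:3])[CH:4]=[CH2:1]>>CC(C)/[CH:6]=[CH:4]\[CH2:1][CH2:3][CH:5]=[CH2:2]`, and the ethyl member as `CC[C@H:6]([CH2:2][CH:5]=[CH2:3])[CH:4]=[CH2:1]>>CC/[CH:6]=[CH:4]\[CH2:1][CH2:3][CH:5]=[CH2:2]`. The two reactions shown share their class: either one, taken from left to right as drawn, is a Cope rearrangement.

One group separates the two: the isopropyl member carries an isopropyl group at the position where the ethyl member carries an ethyl group. In each member that group sits on C6 on both sides of the arrow, and C6 is itself an atom whose bonds change. The left-hand side of each reaction is an open chain running C1, C4, C6, C2, C5, C3, with C6 as a stereocentre joined to C4, to C2 and to the group. The right-hand side is an open chain running C6, C4, C1, C3, C5, C2, with the group at its C6 end. In both reactions C3-C1 forms and C2-C6 breaks. C5-C2 rises to a double bond. C6-C4 rises to a double bond. C3-C5 drops to a single bond. C4-C1 drops to a single bond.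

For both members the reaction energy is taken between the reactant and the product, each at its lowest located minimum, right-hand side less left-hand side; lower means more negative or less positive, and a lower member is named only where the two differ by more than 1.0 kcal/mol; gas phase and electronic energy are common to the four reaction energies; reactants and products keep the structures optimised at B3LYP-D3(BJ)/def2-SVP, at whichever level their energy is computed. Taken at B3LYP/def2-SVP, the reaction energy is -4.0 kcal/mol in the isopropyl member's case and -2.4 kcal/mol in the ethyl member's: a difference of 1.6 kcal/mol, and the isopropyl member lies lower. At B3LYP-D3(BJ)/def2-SVP the isopropyl member shows a reaction energy of -1.4 kcal/mol, the ethyl member one of -1.2 kcal/mol; neither is named as the lower, since 0.2 kcal/mol is too close to call. Subtracting the isopropyl member's reaction energy from the ethyl member's gives the energy of a formal exchange: the ethyl member's reaction forwards, the isopropyl member's backwards. The step from B3LYP/def2-SVP to B3LYP-D3(BJ)/def2-SVP changes the reaction energy of the isopropyl member by +2.6 kcal/mol and that of the ethyl member by +1.2 kcal/mol; that takes the difference from +1.6 kcal/mol to +0.2 kcal/mol: a change of 1.4 kcal/mol. From 192 reactions of this class 249 pairs were formed and counted: signs aside, the median is 1.2 kcal/mol for a reaction energy's shift and 0.9 kcal/mol for a difference's change, and 1.7 kcal/mol bounds the change in eight pairs out of ten; of 201 pairs with a lower member at B3LYP/def2-SVP, that member is still the lower at B3LYP-D3(BJ)/def2-SVP in 160, the other one in 2, and the call is too close in 39; this pair is part of that count. For a pair of the class that was not counted, no correction is applied: the difference at B3LYP/def2-SVP is taken over at B3LYP-D3(BJ)/def2-SVP, and eight times out of ten that misses by 1.7 kcal/mol or less; of the 201 ranked pairs the ranking survives in 160; for a single reaction energy the median shift is 1.2 kcal/mol, above the difference's 0.9 kcal/mol yet under two times that; the counts compare one setting with the other and give no verdict on either level. For this pair the rule is off by 1.4 kcal/mol, a miss within the 1.7 kcal/mol that covers eight pairs in ten; the ranking that can be given at B3LYP/def2-SVP, with the isopropyl member lower, is too close to call at B3LYP-D3(BJ)/def2-SVP.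

How often such an estimate holds was counted on some computed cases of the class; for further cases it may hold less often.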